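What exactly is "the barrier" of this step, when one saddle point can be quoted as several different numbers?

Start with the groups in the drawing: `CC(=O)O[C@@:8]1(C)[C:7](=O)[CH:6]=[C:3]1C>>CC(=O)O/[C:8](C)=[C:3](\C)[CH:6]=[C:7]=O`. C8 carries a methyl group and the ester oxygen, C3 carries a methyl group, C6 carries a hydrogen, and C7 carries the carbonyl oxygen. The reactant holds a four-membered ring, and the product holds none. Reading across, C7-C8 breaks, C7-C6 rises to a double bond, C3-C8 rises to a double bond and C6-C3 drops to a single bond.

The step drawn here, read from left to right, is an electrocyclic ring opening of a cyclobutenone to a vinylketene.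

From these structures, the forecaster reasoned that the ester oxygen on C8 would push electron density into the developing terminal orbital. It expected that oxygen to lower the barrier relative to a bare cyclobutenone. It thought that the concerted character of the step would keep the barrier from being high. For the two ends, the forecaster reasoned that a ring ketone carbonyl and an alkene would be traded for a weakly bonded ketene. It expected the opening of the ring to offset that trade. It also expected the conjugation on the product side to leave the right side slightly above the left.

Now we need a convention: what follows is electronic energy at ωB97M-V/def2-TZVP on geometries from B3LYP-D3(BJ)/def2-SVP in the gas phase wherever nothing else is named, with each barrier counted from the reactant at its lowest located minimum. On that footing, the calculation finds a 29.2 kcal/mol barrier in electronic energy above the reactant at its lowest located minimum at ωB97M-V/def2-TZVP//B3LYP-D3(BJ)/def2-SVP in the gas phase. The blind forecast of 26.0 kcal/mol for the barrier in electronic energy above the reactant at its lowest located minimum at ωB97M-V/def2-TZVP//B3LYP-D3(BJ)/def2-SVP in the gas phase was 3.2 kcal/mol too low.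

Next, change the kind of energy and keep the saddle point. The first entry beside the bare value is a 27.4 kcal/mol barrier in electronic energy with zero-point energy above the reactant at its lowest located minimum at ωB97M-V/def2-TZVP//B3LYP-D3(BJ)/def2-SVP in the gas phase. The enthalpy of activation is the difference in enthalpy between the saddle point and the reactant. For this step, the computed value is a 27.4 kcal/mol barrier in enthalpy above the reactant at its lowest located minimum at ωB97M-V/def2-TZVP//B3LYP-D3(BJ)/def2-SVP in the gas phase. Going from electronic energy to enthalpy at B3LYP-D3(BJ)/def2-SVP in the gas phase lowers the barrier, counted from the reactant at its lowest located minimum, by 1.7 kcal/mol.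

Free energy comes next, and the step has a 27.3 kcal/mol barrier in free energy (harmonic, 1 atm) above the reactant at its lowest located minimum at ωB97M-V/def2-TZVP//B3LYP-D3(BJ)/def2-SVP in the gas phase. Going from electronic energy to free energy (harmonic, 1 atm) at B3LYP-D3(BJ)/def2-SVP in the gas phase lowers the barrier, counted from the reactant at its lowest located minimum, by 1.8 kcal/mol. Treating the low modes differently gives a 27.5 kcal/mol barrier in free energy (low modes after Grimme, 1 atm) above the reactant at its lowest located minimum at ωB97M-V/def2-TZVP//B3LYP-D3(BJ)/def2-SVP in the gas phase. Going from electronic energy to free energy (low modes after Grimme, 1 atm) at B3LYP-D3(BJ)/def2-SVP in the gas phase lowers the barrier, counted from the reactant at its lowest located minimum, by 1.7 kcal/mol. Changing the standard state brings us to a 27.3 kcal/mol barrier in free energy (harmonic, 1 M) above the reactant at its lowest located minimum at ωB97M-V/def2-TZVP//B3LYP-D3(BJ)/def2-SVP in the gas phase, and with both changes we reach a 27.5 kcal/mol barrier in free energy (low modes after Grimme, 1 M) above the reactant at its lowest located minimum at ωB97M-V/def2-TZVP//B3LYP-D3(BJ)/def2-SVP in the gas phase.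

Now keep the geometries and vary the method. The barrier in electronic energy above the reactant at its lowest located minimum in the gas phase, always with the saddle point and the minima on both sides as optimised at B3LYP-D3(BJ)/def2-SVP, comes to 25.5 kcal/mol at B3LYP-D3(BJ)/def2-SVP, 26.3 kcal/mol at B3LYP/6-31G(d), 25.9 kcal/mol at B3LYP-D3(BJ)/6-31G(d), 28.1 kcal/mol at PBE0-D3(BJ)/def2-SVP and 29.2 kcal/mol at ωB97M-V/def2-TZVP. Taking the shifts one at a time, going from B3LYP-D3(BJ)/def2-SVP to PBE0-D3(BJ)/def2-SVP//B3LYP-D3(BJ)/def2-SVP, in electronic energy in the gas phase, raises the barrier, counted from the reactant at its lowest located minimum, by 2.6 kcal/mol. Going from B3LYP-D3(BJ)/def2-SVP to B3LYP/6-31G(d)//B3LYP-D3(BJ)/def2-SVP, in electronic energy in the gas phase, moves the barrier, counted from the reactant at its lowest located minimum, by 0.8 kcal/mol, which counts as about the same. Going from B3LYP-D3(BJ)/def2-SVP to B3LYP-D3(BJ)/6-31G(d)//B3LYP-D3(BJ)/def2-SVP, in electronic energy in the gas phase, moves the barrier, counted from the reactant at its lowest located minimum, by 0.4 kcal/mol, which counts as about the same.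

Where does the step lead? The path has a reaction energy of 1.5 kcal/mol in electronic energy between the minima at the two ends of the path at ωB97M-V/def2-TZVP//B3LYP-D3(BJ)/def2-SVP in the gas phase. It also shows a reaction energy of -0.6 kcal/mol in electronic energy between the minima at the two ends of the path at B3LYP-D3(BJ)/def2-SVP in the gas phase. The step has a reaction energy of 2.3 kcal/mol in electronic energy between the separate, relaxed molecules of the two sides at ωB97M-V/def2-TZVP//B3LYP-D3(BJ)/def2-SVP in the gas phase. The blind forecast of 2.0 kcal/mol for the reaction energy in electronic energy between the separate, relaxed molecules of the two sides at ωB97M-V/def2-TZVP//B3LYP-D3(BJ)/def2-SVP in the gas phase was 0.3 kcal/mol too low, which counts as a hit.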